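Start with what the forecaster could see. It had the drawn structures, the list of bonds that change, the method and the medium. It could see no energy, no distance and no bond order from the calculation, and those are the things a chemist wants before heating anything. The reaction as drawn is `N#Cc1ccc([N:2]=[N+:7]=[N-:6])cc1.C[C:4](C)=[CH:3][N+](=O)[O-]>>C[C:4]1(C)[N:6]=[N:7][N:2](c2ccc(C#N)cc2)[C@@H:3]1[N+](=O)[O-]`. The step drawn here, read from left to right, is a 1,3-dipolar cycloaddition of an azide to an alkene. Here partner A is `N#Cc1ccc([N:2]=[N+:7]=[N-:6])cc1`, which bears N2, N6 and N7, and partner B is `C[C:4](C)=[CH:3][N+](=O)[O-]`, which bears C3 and C4.

Read the drawing the way you would read a scheme in a group meeting. The azide is a chain of three nitrogens in the sequence N2, N7, N6, and N2 is attached to a benzene ring with a cyano group on the opposite side of that ring. The alkene has its double bond between C3 and C4. C3 bears the nitro group and one hydrogen, and C4 bears two methyl groups. On the right of the arrow, N2 is bonded to C3 and N6 is bonded to C4, so a five-membered ring closes through N2, N7, N6, C4 and C3. Two new bonds form, N2-C3 and N6-C4. N2-N7 drops to a single bond, and so does C3-C4. The cyano group and the nitro group stand unchanged on the right.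

The forecaster reasoned that the cyano group should pull electron density out of the azide. The nitro group was expected to leave the alkene strongly electron-poor as well. The forecaster argued that two such partners should interact only weakly through their orbitals. The two methyl groups on C4 were expected to make the bond from N6 more costly. The forecaster also expected an entropic price for bringing two molecules into one, and that price should come on top of the electronic barrier. For the bonds, C4 was expected to be the carbon made electrophilic by the nitro group. N6 was expected to be the more flexible end of the azide, and the forecaster mistook it for the more electron-rich end, which in an azide is the substituted nitrogen, here N2. The forecaster concluded that N6-C4 should be the shorter forming bond at the transition state, and that N2-C3 should be clearly longer. The forecaster pictured both bonds as partly formed, and it thought the transition state should sit midway along the path.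

Now the calculation. The path has a single stage. Its transition state carries a single imaginary frequency of 391i cm-1.

Take the bond from the aryl-bearing nitrogen to the carbon with the nitro group. The optimised structure has N2-C3 measuring 2.15 Å at the transition state. The forecast of 2.35 Å for N2-C3 is 0.20 Å longer than the calculated value.

The other forming bond, on the carbon with the two methyl groups, stands at N6-C4 measuring 2.00 Å. The forecast of 2.15 Å for N6-C4 is 0.15 Å longer than the calculated value and counts as a hit.

For comparison, the closed ring has N2-C3 measuring 1.42 Å at the product end of the path and N6-C4 measuring 1.49 Å. In the motion across the saddle point, of the stretching of the two forming bonds in the imaginary mode, N6-C4 makes up 62%.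

Distances are only one way to look at a forming bond. By bond order is meant the Wiberg bond order in the IAO basis, by charge the IAO charge, at B3LYP-D3(BJ)/def2-SVP. The new bonds show a bond order of 0.33 for N2-C3 at the transition state and a bond order of 0.43 for N6-C4. The azide chain and the old double bond carry a bond order of 1.37 for N2-N7, a bond order of 2.07 for N7-N6 and a bond order of 1.37 for C3-C4. Counted from one end of the path to the other, N2-C3 has made 32% of its change in bond order, and N6-C4 has made 45% of its change in bond order. The two forming bonds have made 38% of their change in bond order on average. The blind forecast that the transition state would be central does not hold: the transition state is early.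

Next, the orbitals of the two separate partners. The gap from the HOMO of partner A to the LUMO of partner B at B3LYP-D3(BJ)/def2-SVP, 4.7 eV, is smaller than the gap from the HOMO of partner B to the LUMO of partner A at B3LYP-D3(BJ)/def2-SVP, 5.7 eV.

That leaves the energy, which is the number that decides how a chemist would plan this step. The level is ωB97M-V/def2-TZVP//B3LYP-D3(BJ)/def2-SVP in the gas phase, the energies are given in free energy (low modes after Grimme, 1 M) and a barrier is counted from the separated molecules, unless something else is named. Across the whole step, the calculation gives a reaction energy that comes to -16.8 kcal/mol between the separate, relaxed molecules of the two sides, in free energy (low modes after Grimme, 1 M) at ωB97M-V/def2-TZVP//B3LYP-D3(BJ)/def2-SVP in the gas phase. Reaching the transition state takes a barrier that comes to 34.0 kcal/mol above the separated molecules, in free energy (low modes after Grimme, 1 M) at ωB97M-V/def2-TZVP//B3LYP-D3(BJ)/def2-SVP in the gas phase. The blind forecast of 30.0 kcal/mol for the barrier in free energy (low modes after Grimme, 1 M) above the separated molecules at ωB97M-V/def2-TZVP//B3LYP-D3(BJ)/def2-SVP in the gas phase lies 4.0 kcal/mol under the calculated value.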